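The question: how high is the barrier of the step `COC(OC)[C@@:1]1(C)[CH2:5][O:9][C:8]1=O>>COC(OC)[C:1](C)=[C:8]=O.[CH2:5]=[O:9]`, and what does its transition state look like?

The forecaster saw the drawn structures, the list of changing bonds, the level, the medium and the question; it saw no number from the calculation. The structures offer this much. The reactant `COC(OC)[C@@:1]1(C)[CH2:5][O:9][C:8]1=O` is a four-membered lactone. Its ring runs through C1, C5, O9 and C8. C1 is a quaternary carbon that bears a methyl group and a dimethoxymethyl group, C5 is a methylene, O9 is the ring oxygen and C8 is the carbonyl carbon. C1-C5 and O9-C8 break. C1-C8 rises to a double bond in `COC(OC)C(C)=C=O`, and C5-O9 rises to a double bond in `C=O`.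

As drawn, from left to right, this step is a [2+2] cycloreversion of a beta-lactone to a ketene and a carbonyl compound.

The forecaster pictured the step as the reverse of a ketene-carbonyl addition. The forecaster reasoned that in that addition the carbonyl oxygen would attack the central ketene carbon and that the carbon-carbon bond would close later. It inferred that the reverse should be asynchronous in the opposite sense, with C1-C5 stretched further than O9-C8. The forecaster judged O9-C8 to be the stronger and more polar bond. It expected the ring oxygen to keep a partial bond to C8 for as long as possible. The forecaster assigned each bond a length from this picture, and it assumed O9-C8 to be the shorter of the two. It thought that the methyl and dimethoxymethyl groups on C1 would act as modest donors and lower the barrier somewhat, though it was probably mistaken about the dimethoxymethyl group, which is inductively electron-withdrawing. The forecaster argued that breaking a carbon-carbon and a carbon-oxygen bond in a geometrically awkward four-centre arrangement would outweigh that help. It expected the two products to be relatively unstable and the step to be strongly endothermic. The forecaster concluded that the endothermicity and the stretching of both bonds would place the transition state in the central part of the path.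

Now the energy of the step. Energies are given in electronic energy at ωB97M-V/def2-TZVP//B3LYP-D3(BJ)/def2-SVP in the gas phase, unless something else is named, and a barrier is counted from the minimum at the reactant end of the path. Overall, the step carries a reaction energy of 35.0 kcal/mol in electronic energy between the minima at the two ends of the path at ωB97M-V/def2-TZVP//B3LYP-D3(BJ)/def2-SVP in the gas phase. The climb to the saddle point comes next, and five methods give it on the same geometries. With the saddle point and the minima on both sides kept as optimised at B3LYP-D3(BJ)/def2-SVP, the barrier in electronic energy above the minimum at the reactant end of the path in the gas phase comes to 58.5 kcal/mol at B3LYP-D3(BJ)/def2-SVP, 61.3 kcal/mol at PBE0-D3(BJ)/def2-TZVP, 67.6 kcal/mol at ωB97X-D/def2-SVP, 63.9 kcal/mol at ωB97X-D/def2-TZVP and 62.2 kcal/mol at ωB97M-V/def2-TZVP. The blind forecast of 52.0 kcal/mol for the barrier in electronic energy above the minimum at the reactant end of the path at ωB97M-V/def2-TZVP//B3LYP-D3(BJ)/def2-SVP in the gas phase came out 10.2 kcal/mol too low.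

Solvent models come next, for two media. Going from the gas phase to a conductor-like polarizable continuum model of toluene at B3LYP-D3(BJ)/def2-SVP, in electronic energy, moves the barrier, counted from the reactant at its lowest located minimum, by 0.5 kcal/mol, which counts as about the same, and going from the gas phase to the SMD (solvation model based on density) continuum model of toluene at B3LYP-D3(BJ)/def2-SVP, in electronic energy, raises the barrier, counted from the reactant at its lowest located minimum, by 1.1 kcal/mol. Going from the gas phase to a conductor-like polarizable continuum model of acetonitrile at B3LYP-D3(BJ)/def2-SVP, in electronic energy, moves the barrier, counted from the reactant at its lowest located minimum, by 0.9 kcal/mol, which counts as about the same, and going from the gas phase to the SMD (solvation model based on density) continuum model of acetonitrile at B3LYP-D3(BJ)/def2-SVP, in electronic energy, raises the barrier, counted from the reactant at its lowest located minimum, by 1.7 kcal/mol.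

The geometry of the two breaking bonds comes after the energies. The carbon-carbon bond of the ring is the one to take up here. The optimised structures have C1-C5 measuring 1.54 Å at the reactant end of the path and C1-C5 measuring 2.16 Å at the transition state. On this bond, the forecast of 2.15 Å for C1-C5 came out 0.01 Å too short, which counts as a hit. The carbon-oxygen bond that breaks is the next to look at. The calculation has O9-C8 measuring 1.36 Å at the reactant end of the path and O9-C8 measuring 1.98 Å at the transition state. The forecast of 1.80 Å for O9-C8 came out 0.18 Å too short.

Lengths are one measure, and the electron distribution is another. Charges are IAO charges and bond orders are Wiberg bond orders in the IAO basis, at B3LYP-D3(BJ)/def2-SVP. The breaking pair shows a bond order of 0.36 for C1-C5 at the transition state and a bond order of 0.30 for O9-C8. The other two ring bonds show a bond order of 1.33 for C1-C8 and a bond order of 1.43 for C5-O9.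

The four ring atoms can be followed one at a time. C1 has -0.05 e on C1 at the reactant end of the path and then -0.13 e on C1 at the transition state. C5 carries -0.04 e on C5 at the reactant end of the path and then 0.10 e on C5 at the transition state. O9 holds -0.35 e on O9 at the reactant end of the path and then -0.48 e on O9 at the transition state. C8 bears 0.51 e on C8 at the reactant end of the path and then 0.46 e on C8 at the transition state.

What remains is the position of the saddle point along the path. C1-C5 has made 63% of its change in bond order, and O9-C8 has made 72% of its change in bond order. By this measure, the guess that C1-C5 would break ahead of O9-C8 does not hold. The two breaking bonds have made 68% of their change in bond order on average. The computed path has a synchronicity of 0.93 at the transition state. Along the path the bonds change in one stage. The blind forecast that the transition state would be central does not hold: this is a late transition state.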